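`CC(C)C[C@:3]1(C(F)(F)F)[CH2:7][C:6](=O)[O:8]1`

The bonds in question are C7-C6, C3-O8, C7-C3 and O8-C6, all four of them in the ring of the reaction `CC(C)C[C@:3]1(C(F)(F)F)[CH2:7][C:6](=O)[O:8]1>>CC(C)C[C:3](C(F)(F)F)=[CH2:7].O=[C:6]=[O:8]`. The step drawn here, read from left to right, is a loss of carbon dioxide from a beta-lactone ([2+2] cycloreversion to an alkene). The reactant `CC(C)C[C@:3]1(C(F)(F)F)[CH2:7][C:6](=O)[O:8]1` is that beta-lactone: a four-membered ring of C3, C7, C6 and O8, closed by the bond from O8 to C3. O8 is the ring oxygen, bonded to C6 and to C3. C6 is the carbonyl carbon of the lactone: besides its ring bonds to C7 and O8, it carries a doubly bonded oxygen outside the ring. C7 is a methylene group between C6 and C3, with two hydrogens and no other substituent. C3 is a quaternary ring carbon: it carries its ring bonds to C7 and O8, a trifluoromethyl group and an isobutyl group, and it is the one stereocentre of the reactant. No bond within either of these two groups changes as drawn. C7-C6 breaks and C3-O8 breaks, so the ring opens at two places and two molecules stand on the right of the arrow. C7-C3 rises to a double bond, which gives the alkene `[CH2:7]=[C:3](CC(C)C)C(F)(F)F`: C3 now bears the isobutyl and trifluoromethyl groups and is no stereocentre, and C7 is a methylene end that keeps its two hydrogens. O8-C6 rises to a double bond, which gives `O=[C:6]=[O:8]`, with C6 between two doubly bonded oxygens. The structures as drawn give the atoms at each end of the arrow and leave open the timing of these four changes. In this class one molecule passes through the saddle point; level, geometries and harmonic frequencies: B3LYP-D3(BJ)/def2-SVP, gas phase; both barriers count from the reactant at its lowest located minimum. The energy that vibrations keep at absolute zero, the zero-point energy, differs between starting point and saddle point: that difference is added. The barrier goes from 39.0 kcal/mol in electronic energy to 36.4 kcal/mol with zero-point energy: by -2.6 kcal/mol. Over 170 counted reactions of the class: a median of -2.4 kcal/mol, -2.8 kcal/mol to -2.0 kcal/mol for four in five. What to try on a further reaction of the class: take off 2.4 kcal/mol, allow a margin of 0.4 kcal/mol; at least four cases in five stayed inside that. Here: 36.6 kcal/mol with the median correction, 36.4 kcal/mol by the calculation: 0.2 kcal/mol apart, inside the margin.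

How often such an estimate holds was counted on some computed cases of the class; for further cases it may hold less often.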